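The question: in the step `Clc1ccc(/[CH:4]=[S+:8]/[O-:2])cc1.c1coc([C:6]#[CH:1])c1>>Clc1ccc([C@@H:4]2[S:8][O:2][CH:1]=[C:6]2c2ccco2)cc1`, which bonds change, where does the transition state lie, and how high is the barrier?

C4 carries a hydrogen and a para-chlorophenyl ring and is doubly bonded to S8, and S8, formally positive, bears the formally negative O2. In the other molecule, C6 carries a furyl group and is triply bonded to C1, which carries only a hydrogen. As drawn, from left to right, this step is a 1,3-dipolar cycloaddition of a sulfine (a thiocarbonyl oxide) to an alkyne. Partner A is `[O-:2]/[S+:8]=[CH:4]/c1ccc(Cl)cc1`, which bears O2, C4 and S8, and partner B is `[CH:1]#[C:6]c1ccco1`, which bears C1 and C6.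

Two bonds form: C4-C6 and O2-C1. C4-S8 drops to a single bond, and C6-C1 drops to a double bond. The product is a five-membered ring with sulfur and oxygen as neighbours.

What would one expect from these structures alone? The forecaster reasoned that the negatively charged O2 would reach toward the unsubstituted end C1. It reasoned that the furyl group on C6 would stabilise positive character developing there. The forecaster concluded that O2-C1 would be further along than C4-C6 at the transition state. It guessed a length for each forming bond and pictured C4-C6 as the longer one. The forecaster argued that the barrier would have to pay for bending the alkyne and for the sulfine losing its conjugation with the aryl ring.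

Now to the calculation. The saddle point carries a single imaginary frequency of 460i cm-1 and shows 2.41 Å for C4-C6 and 1.95 Å for O2-C1 at the transition state. The forecast of 2.25 Å for C4-C6 came out 0.16 Å too short. For the oxygen-carbon contact, the forecast of 2.02 Å for O2-C1 came out 0.07 Å too long, which counts as a hit. The product end of the path has C4-C6 at 1.52 Å at the product end of the path and O2-C1 at 1.35 Å.

How far has each bond changed at the saddle point? To gauge this, note that by bond order is meant the Wiberg bond order in the IAO basis, by charge the IAO charge, at B3LYP-D3(BJ)/def2-SVP. In the optimised structure, the bond order of C4-C6 at the transition state, 0.24, is smaller than that of O2-C1, 0.40. The bonds present in the two partners from the start stand at a C4-S8 bond order of 1.31 at the transition state, a C6-C1 bond order of 2.39 and an O2-S8 bond order of 1.10. C4-C6 stands at 24% of its change in bond order, and O2-C1 stands at 36% of its change in bond order. On average the two forming bonds stand at 30% of their change in bond order, and this is an early transition state. Regarding the relative progress of the two forming bonds, the blind forecast that O2-C1 would be further along than C4-C6 at the transition state has the numbers leaning in its favour: they put O2-C1 ahead, though not by enough on every measure for a firm call. The path has a single stage.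

Which partner gives electrons at this point? The computed structure has a net charge of 0.00 e on partner A at the transition state and a net charge of 0.00 e on partner B at the transition state.

Now the energy of the step. Energies are given in free energy (low modes after Grimme, 1 M) at B3LYP-D3(BJ)/def2-TZVP//B3LYP-D3(BJ)/def2-SVP in the gas phase, unless something else is named, and a barrier is counted from the complex of the two partners. How high is the climb? The calculation arrives at a barrier in free energy (low modes after Grimme, 1 M) above the complex of the two partners at B3LYP-D3(BJ)/def2-TZVP//B3LYP-D3(BJ)/def2-SVP in the gas phase that comes to 25.2 kcal/mol. The blind forecast of 22.0 kcal/mol for the barrier in free energy (low modes after Grimme, 1 M) above the complex of the two partners at B3LYP-D3(BJ)/def2-TZVP//B3LYP-D3(BJ)/def2-SVP in the gas phase came out 3.2 kcal/mol too low.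

What does it cost to bend each partner into shape? The 10.5 kcal/mol of electronic energy to distort partner A, the 9.2 kcal/mol of electronic energy to distort partner B and the electronic interaction energy of -11.9 kcal/mol between them add up to the barrier of 7.8 kcal/mol in electronic energy above the separated molecules at B3LYP-D3(BJ)/def2-SVP in the gas phase.

Where does the step end? It closes with a reaction energy of -32.2 kcal/mol in free energy (low modes after Grimme, 1 M) between the minima at the two ends of the path at B3LYP-D3(BJ)/def2-TZVP//B3LYP-D3(BJ)/def2-SVP in the gas phase.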